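Notes on this one, for when I come back to it. The reaction as drawn: `C[B:3](C)[CH2:1][C:9](c1cccc(F)c1)=[O:6]>>C[B:3](C)[O:6][C:9](c1cccc(F)c1)=[CH2:1]`.

Start with the left side. B3 carries two methyl groups and is bonded to C1, a methylene carbon. C1 is bonded to C9, the carbonyl carbon, and C9 holds O6 as its carbonyl oxygen and also a benzene ring with a fluorine meta to the point of attachment. Read along the chain, that is B3, C1, C9, O6: four atoms in a row, with boron at one end and oxygen at the other. Nothing on the left side carries a formal charge, and the same goes for the right side.

On the right side B3 still has both methyl groups, but its third neighbour is now O6. C9 still holds the fluorinated ring, and C1 is now a methylene end, still with its two hydrogens. No hydrogen moves, and the ring is drawn the same on both sides.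

Going through the bonds: B3-O6 forms and B3-C1 breaks. C1-C9 rises to a double bond, and C9-O6 drops to a single bond. As drawn, from left to right, this step is a 1,3-shift of boron from carbon to oxygen in an alpha-boryl ketone.

Conventions, to have them in one place: barriers are counted from the minimum at the reactant end of the path; unless something else is named they are given in electronic energy, in the gas phase, at B3LYP-D3(BJ)/def2-SVP. Also, the charges are IAO charges and the bond orders are of Wiberg's kind, in the IAO basis. Along the path the bonds change in one stage.

That leaves the path itself, read from the reactant end. Where does the transition state lie? The transition state comes at 44% of the stretch of the path in which the bonds change. There the atoms to watch are B3, O6 and C1, in the bonds B3-O6 and B3-C1. 44% into the stretch of the path in which the bonds change, the electronic energy at B3LYP-D3(BJ)/def2-SVP in the gas phase stands at 8.2 kcal/mol above the minimum at the reactant end of the path; B3-O6 is 1.56 Å long (bond order 0.72), B3-C1 is 1.89 Å long (0.54).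

How high is the barrier? The climb comes out as an 8.2 kcal/mol barrier in electronic energy above the minimum at the reactant end of the path at B3LYP-D3(BJ)/def2-SVP in the gas phase. Beside it, the calculation has a 7.1 kcal/mol barrier in electronic energy above the minimum at the reactant end of the path at ωB97M-V/def2-TZVP//B3LYP-D3(BJ)/def2-SVP in the gas phase.

What sort of transition state is this one? Judged by how far the bond changes have come at the transition state, 51% on average (under 40% early, over 60% late), the transition state is central; the per cent of the stretch says where it lies on the way, which is another measure.

Then back to B3-O6 and B3-C1. 75% into the stretch of the path in which the bonds change, the electronic energy at B3LYP-D3(BJ)/def2-SVP in the gas phase stands at 6.4 kcal/mol below the minimum at the reactant end of the path; B3-O6 is 1.41 Å long (bond order 1.00), B3-C1 is 2.63 Å long (0.04). The point at 75% of that stretch is not the path's end: its energy stands 11.9 kcal/mol above the minimum at the product end of the path. The calculation finds a reaction energy in electronic energy between the minima at the two ends of the path at B3LYP-D3(BJ)/def2-SVP in the gas phase that comes to -18.3 kcal/mol.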